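`CC(=O)[N-:7][N+:6](C)=[CH2:3].C1CC1[CH:1]=[CH2:9]>>CC(=O)[N:7]1[N:6](C)[CH2:3][CH2:9][C@@H:1]1C1CC1`

`CC(=O)[N-:7][N+:6](C)=[CH2:3].COC(=O)O[CH:1]=[CH2:9]>>COC(=O)O[C@H:1]1[N:7](C(C)=O)[N:6](C)[CH2:3][CH2:9]1`

The two reactions shown share their class: either one, taken from left to right as drawn, is a 1,3-dipolar cycloaddition of an azomethine imine to an alkene.

The single change between the two reactions is the group on C1: a cyclopropyl ring in the cyclopropyl member, a methoxycarbonyloxy group in the methoxycarbonyloxy member. The cyclopropyl ring is tied to C1 through one of its carbons, the methoxycarbonyloxy group through an oxygen. The left-hand side of each reaction holds two separate molecules. One of them, common to both members, is the azomethine imine: N7 carries the negative charge and an acetyl group, while N6 carries the positive charge and a methyl group and is double-bonded to the methylene carbon C3. The other is the alkene, with C1 double-bonded to the methylene carbon C9. The right-hand side holds one uncharged molecule with a five-membered ring of two nitrogens and three carbons. Two bonds form, C3-C9 and N7-C1, and they close that ring. C3-N6 drops to a single bond, and C9-C1 drops to a single bond. The formal charges on N6 and N7 are gone. The changed group sits directly on C1, an atom whose bonds change: on the left-hand side C1 is an alkene carbon, and on the right-hand side it is the ring carbon bonded to N7 and C9.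

Lower means further towards the negative; at 1.0 kcal/mol or less apart, two reaction energies are too close to call; structures are not part of the comparison: reactants and products are the gas-phase ones in both media; the reaction energies compared are electronic ones, from the single level B3LYP-D3(BJ)/def2-SVP; either member's reaction energy is a difference between the separate, relaxed molecules of the two sides: right-hand side less left-hand side.

In the gas phase the cyclopropyl member shows a reaction energy of -48.9 kcal/mol, the methoxycarbonyloxy member one of -49.5 kcal/mol; with a difference of 0.6 kcal/mol no lower member is named.

For the reaction energy in a conductor-like polarizable continuum model of acetonitrile the calculation returns -45.2 kcal/mol for the cyclopropyl member and -47.3 kcal/mol for the methoxycarbonyloxy member, so that the methoxycarbonyloxy member lies 2.1 kcal/mol lower.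

The methoxycarbonyloxy member's reaction energy less the cyclopropyl member's equals the energy of an exchange on paper, in which the methoxycarbonyloxy member's reaction runs forwards and the cyclopropyl member's backwards.

The cyclopropyl member's reaction energy shifts by +3.7 kcal/mol between the gas phase and the conductor-like model of acetonitrile; the methoxycarbonyloxy member's shifts by +2.2 kcal/mol; the difference was -0.6 kcal/mol and becomes -2.1 kcal/mol: a change of 1.5 kcal/mol.

The count for this class covers 113 pairs built from 146 reactions: 1.0 kcal/mol is the median size of a difference's change, 4.2 kcal/mol that of a reaction energy's shift; in eight pairs out of ten the change is 1.7 kcal/mol or less; a lower member is named in the gas phase in 82 pairs; in the conductor-like model of acetonitrile that member stays lower in 71, gives way in 1, and the call is too close in 10; this pair was itself counted.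

For one more pair from the class, the difference in the gas phase serves as the estimate in the conductor-like model of acetonitrile, to within 1.7 kcal/mol eight times out of ten; the ranking is kept in 71 of 82 ranked pairs; the 1.0 kcal/mol of a difference compares with 4.2 kcal/mol for a reaction energy on its own: at least double; the 1.7 kcal/mol reflects how the differences scatter, not how accurate the continuum model is.

Held against that rule, this pair's difference changes by 1.5 kcal/mol, within the rule's 1.7 kcal/mol; the call is too close in the gas phase; in the conductor-like model of acetonitrile the lower reaction energy belongs to the methoxycarbonyloxy member.

How often such an estimate holds was counted on some computed cases of the class; for further cases it may hold less often.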